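Student: What exactly changes, atom by atom, when this ylide and this alkyne react?

Tutor: Let us take the drawing as it stands and read the groups at the reacting atoms: `c1ccc([C:2]#[N+:1][CH2-:9])cc1.Fc1c(F)c(F)c([C:6]#[CH:7])c(F)c1F>>Fc1c(F)c(F)c([C:6]2=[CH:7][CH2:9][N:1]=[C:2]2c2ccccc2)c(F)c1F`. The step drawn here, read from left to right, is a 1,3-dipolar cycloaddition of a nitrile ylide to an alkyne. The ylide, `[CH2-:9][N+:1]#[C:2]c1ccccc1`, is a chain of three heavy atoms: C2, N1 and C9. C2 carries a phenyl ring and is triple-bonded to N1, and N1 bears a formal positive charge. C9, on the far side of N1, is a methylene end with two hydrogens and a formal negative charge. The alkyne, `[CH:7]#[C:6]c1c(F)c(F)c(F)c(F)c1F`, has a pentafluorophenyl ring on C6. C7, the terminal carbon, carries one hydrogen.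

On the product side stands one molecule, `Fc1c(F)c(F)c([C:6]2=[CH:7][CH2:9][N:1]=[C:2]2c2ccccc2)c(F)c1F`, with no formal charges. The product holds a five-membered ring. Its members, in drawn order, are N1, C2, C6, C7 and C9. Two new bonds are drawn. C2-C6 forms between the two carbons that carry the aryl rings, and C9-C7 forms between the methylene carbon and the carbon with the hydrogen. No bond of either reactant is gone from the drawing. C6-C7 is triple in the alkyne and double in the ring, and the triple bond between carbon and nitrogen in the ylide is likewise double in the ring.

One set of geometries, optimised at B3LYP-D3(BJ)/def2-SVP, serves both levels; each reaction energy is taken between the separate, relaxed molecules of the two sides; the comparison is of electronic energies in the gas phase. From M06-2X/def2-TZVP to ωB97M-V/def2-TZVP this step's reaction energy goes from -91.4 kcal/mol to -97.2 kcal/mol; that is a shift of -5.8 kcal/mol. Over 296 counted steps of this class, the median shift is -4.8 kcal/mol and eight of ten fall between -5.7 kcal/mol and -4.2 kcal/mol; among those counted, this step lies under that span. Given a further step of the class, take 4.8 kcal/mol off the value at M06-2X/def2-TZVP, and the result estimates that step's reaction energy at ωB97M-V/def2-TZVP, with a margin of 0.9 kcal/mol (how far that span reaches from its median); the margin tells how well the one level can stand in for the other in this class, not how accurate either is. This step by the rule: -91.4 kcal/mol less 4.8 kcal/mol comes to -96.2 kcal/mol; the value computed at ωB97M-V/def2-TZVP is -97.2 kcal/mol, a gap of 1.0 kcal/mol, outside the margin.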